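Note to self, on one ring and what leaves it. Start with the ring in `COC[C:6]1=[CH:9][C@H:3](c2ccccc2)[N:8]=[N:1][CH2:7]1`. It has six atoms: C3, N8, N1, C7, C6 and C9. The two nitrogens sit side by side, joined by a double bond, with C3 on N8 and C7 on N1. C3 carries the phenyl group and one hydrogen, and it is a stereocentre. C7 is a methylene. C6 carries the methoxymethyl group and is double-bonded to C9, and each carbon bound to nitrogen stands next to one end of that alkene.

The step as drawn: `COC[C:6]1=[CH:9][C@H:3](c2ccccc2)[N:8]=[N:1][CH2:7]1>>COC[C:6](/[CH:9]=[CH:3]/c1ccccc1)=[CH2:7].[N:8]#[N:1]`.

As drawn, from left to right, this step is a retro-Diels-Alder loss of dinitrogen from a 3,6-dihydropyridazine to a diene.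

C3-N8 breaks and C7-N1 breaks, N1-N8 rises to a triple bond, and N1 and N8 leave as dinitrogen. In the carbon chain that remains, C3-C9 rises to a double bond, C6-C7 rises to a double bond and C9-C6 drops to a single bond.

The saddle point and the minima on both sides were optimised at B3LYP-D3(BJ)/def2-SVP, and every other level here is a single point on those structures. How high is the barrier at the geometry's own level? What do the other levels give for this saddle point? How far does each of those barriers lie from the geometry's own number?

Convention for these notes: the level is B3LYP-D3(BJ)/def2-SVP in the gas phase and the energies are given in electronic energy, unless something else is named; a barrier is counted from the reactant at its lowest located minimum.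

For the ring losing dinitrogen, the calculation arrives at a barrier in electronic energy above the reactant at its lowest located minimum at B3LYP-D3(BJ)/def2-SVP in the gas phase that comes to 6.1 kcal/mol. The first single point keeps the basis set and takes another functional, and its result is a barrier in electronic energy above the reactant at its lowest located minimum at ωB97X-D/def2-SVP//B3LYP-D3(BJ)/def2-SVP in the gas phase that comes to 11.7 kcal/mol. The second single point has that functional with another basis set, and it comes out with a barrier in electronic energy above the reactant at its lowest located minimum at ωB97X-D/6-311+G(d,p)//B3LYP-D3(BJ)/def2-SVP in the gas phase that comes to 10.8 kcal/mol.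

Now the two ends of the step. For the ring going to the diene and dinitrogen, the optimisation level yields a -37.0 kcal/mol reaction energy in electronic energy between the separate, relaxed molecules of the two sides at B3LYP-D3(BJ)/def2-SVP in the gas phase. The first single point has a -33.2 kcal/mol reaction energy in electronic energy between the separate, relaxed molecules of the two sides at ωB97X-D/def2-SVP//B3LYP-D3(BJ)/def2-SVP in the gas phase. The second single point has a -36.6 kcal/mol reaction energy in electronic energy between the separate, relaxed molecules of the two sides at ωB97X-D/6-311+G(d,p)//B3LYP-D3(BJ)/def2-SVP in the gas phase.

Back to the barrier, taking the single points in the same order. Going from B3LYP-D3(BJ)/def2-SVP to ωB97X-D/def2-SVP//B3LYP-D3(BJ)/def2-SVP, in electronic energy in the gas phase, raises the barrier, counted from the reactant at its lowest located minimum, by 5.6 kcal/mol. For the second one, going from B3LYP-D3(BJ)/def2-SVP to ωB97X-D/6-311+G(d,p)//B3LYP-D3(BJ)/def2-SVP, in electronic energy in the gas phase, raises the barrier, counted from the reactant at its lowest located minimum, by 4.7 kcal/mol.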